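The question is how high the barrier of the step `CC(=O)N[c:7]1o[cH:5][cH:4][cH:1]1.C1COC([CH:3]=[O:6])O1>>CC(=O)N[C@:7]12O[C@H:5]([CH:4]=[CH:1]1)[C@H:3](C1OCCO1)[O:6]2` comes out at each level of theory, and how far the number differs from level to level.

Two bonds have to be made, C5-C3 and C7-O6, and all atoms of both molecules stay in the product. C5 and C7 are the two ring carbons next to the ring oxygen of the five-membered ring, and C7 carries the nitrogen of the acetamide group. C3 and O6 are the carbonyl carbon and oxygen of the aldehyde group, and C3 carries a second five-membered ring with two oxygens. The carbon-oxygen double bond C3-O6 drops to a single bond. In the first ring, C5-C4 drops to a single bond and C1-C7 drops to a single bond, while C4-C1 rises to a double bond. In the product, C7 holds the nitrogen, the ring oxygen and O6.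

As drawn, from left to right, this step is a hetero-Diels-Alder reaction of a diene with a heterodienophile.

The saddle point and the minima on both sides were optimised at B3LYP-D3(BJ)/def2-SVP, and every other level is a single point on those structures. At the saddle point the reacting atoms form a ring of six atoms, and the transition state is endo. How high is the barrier, and what do the single points give?

Energies are given in electronic energy at B3LYP-D3(BJ)/def2-SVP in the gas phase and a barrier is counted from the separated molecules, unless something else is named. The calculation arrives at an 8.7 kcal/mol barrier at B3LYP-D3(BJ)/def2-SVP in the gas phase, in electronic energy, above the separated molecules. Taking one basis set after the other, the first single point yields a 13.8 kcal/mol barrier at B3LYP-D3(BJ)/def2-TZVP//B3LYP-D3(BJ)/def2-SVP in the gas phase, in electronic energy, above the separated molecules. Taking one functional after the other on that basis set, the second single point stands at a 14.7 kcal/mol barrier at ωB97X-D/def2-TZVP//B3LYP-D3(BJ)/def2-SVP in the gas phase, in electronic energy, above the separated molecules.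

What does the step as a whole cost or release? The starting figure is a -1.9 kcal/mol reaction energy at B3LYP-D3(BJ)/def2-SVP in the gas phase, in electronic energy, between the separate, relaxed molecules of the two sides. The first single point comes to a 4.4 kcal/mol reaction energy at B3LYP-D3(BJ)/def2-TZVP//B3LYP-D3(BJ)/def2-SVP in the gas phase, in electronic energy, between the separate, relaxed molecules of the two sides. The second single point yields a -1.0 kcal/mol reaction energy at ωB97X-D/def2-TZVP//B3LYP-D3(BJ)/def2-SVP in the gas phase, in electronic energy, between the separate, relaxed molecules of the two sides.

How far does each barrier lie from the figure at the level of the geometry? Going from B3LYP-D3(BJ)/def2-SVP to B3LYP-D3(BJ)/def2-TZVP//B3LYP-D3(BJ)/def2-SVP, in electronic energy in the gas phase, raises the barrier, counted from the separated molecules, by 5.1 kcal/mol. For the second single point, going from B3LYP-D3(BJ)/def2-SVP to ωB97X-D/def2-TZVP//B3LYP-D3(BJ)/def2-SVP, in electronic energy in the gas phase, raises the barrier, counted from the separated molecules, by 6.0 kcal/mol.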